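`COC(=O)c1ccc([C@H:8]([CH3:7])[O:4][C:9](C)=[O:6])cc1>>COC(=O)c1ccc([CH:8]=[CH2:7])cc1.C[C:9](=[O:4])[OH:6]`

`C[C:9](=[O:6])[O:4][C@@H:8](c1ccoc1)[CH3:7]>>C[C:9]([OH:6])=[O:4].c1cc([CH:8]=[CH2:7])co1`

The two reactions drawn here belong to one class: read from left to right, each is an ester pyrolysis (syn elimination of an acid from a carboxylic or carbonic ester).

The 4-(methoxycarbonyl)phenyl member and the 3-furyl member share the whole reacting core: an acetate ester of a secondary alcohol. C8 carries one hydrogen, the methyl carbon C7 and the ester oxygen O4. O4 is bonded to the carbonyl carbon C9, C9 carries a methyl group, and O6 is the carbonyl oxygen on C9. H7 is one of the three hydrogens on C7. In both reactions H7-O6 forms, while H7-C7 and C8-O4 break. C7-C8 rises to a double bond, O4-C9 rises to a double bond, and C9-O6 drops to a single bond. H7, C7, C8, O4, C9 and O6 make up a ring of six atoms at the transition state.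

Keep this straight: the one thing changed is the group on C8, and C8 is itself a reacting atom, losing its bond to O4. In the 4-(methoxycarbonyl)phenyl member that group is a benzene ring bonded to C8, with a methyl ester on the ring carbon para to C8. In the 3-furyl member it is a furan ring, bonded to C8 through a ring carbon that has no bond to the ring oxygen. The bond from C8 to this group is drawn unchanged. Each reaction gives acetic acid, with the former H7 now on O6, plus an alkene with C7 and C8 as its vinyl group: on the benzene ring, para to the methyl ester, from the 4-(methoxycarbonyl)phenyl member, and on the furan ring from the 3-furyl member.

The barriers are told at B3LYP-D3(BJ)/def2-SVP, in the gas phase, all of them; for either member a barrier is the height above the reactant at its lowest located minimum; the geometries come from B3LYP-D3(BJ)/def2-SVP for both kinds of energy, the harmonic frequencies from the same level; a gap is called only where it is larger than 1.0 kcal/mol; to get the zero-point-corrected energy, the harmonic vibrations' zero-point energy is added to the electronic energy.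

The 4-(methoxycarbonyl)phenyl member's barrier stands at 43.9 kcal/mol and the 3-furyl member's at 42.4 kcal/mol in electronic energy; the 3-furyl member's is the lower by 1.5 kcal/mol.

The barriers in the zero-point-corrected energy are 39.5 kcal/mol for the 4-(methoxycarbonyl)phenyl member and 37.9 kcal/mol for the 3-furyl member, a gap of 1.6 kcal/mol with the 3-furyl member as the lower.

The barriers move by -4.4 kcal/mol for the 4-(methoxycarbonyl)phenyl member and by -4.5 kcal/mol for the 3-furyl member between electronic energy and the zero-point-corrected energy; the gap between the two, counted as the 3-furyl member's barrier less the 4-(methoxycarbonyl)phenyl member's, changes from -1.5 kcal/mol to -1.6 kcal/mol, by 0.1 kcal/mol.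

Across 157 counted pairs of 169 reactions in this class, barriers move by 4.6 kcal/mol in the median, gaps by 0.2 kcal/mol, each taken without its sign; in eight of ten pairs the gap moves by 0.4 kcal/mol at most; the order that is called in electronic energy, in 105 pairs, stands in the zero-point-corrected energy in 102, is turned round in none and is too close to call in 3; the count holds this pair too.

For a further pair of this class, carry the gap over from electronic energy to the zero-point-corrected energy unchanged and allow 0.4 kcal/mol, which covers eight cases of ten; a barrier by itself moves by 4.6 kcal/mol in the median, at least twice as far as a gap (0.2 kcal/mol); the 0.4 kcal/mol comes from the spread of the gaps' moves and holds nothing of the error of the harmonic treatment.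

This pair's own move of the gap, 0.1 kcal/mol, lies within the 0.4 kcal/mol of eight in ten; the 3-furyl member has the lower barrier in electronic energy and in the zero-point-corrected energy alike: the order holds.

How often such an estimate holds was counted on some computed cases of the class; for further cases it may hold less often.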